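`N#C[C:8]1([N+:7](=[O:6])[O-:4])CCCC[CH2:3]1`

Let us start with what the drawing gives us. One ring carbon, C8, carries two groups, a cyano group and a nitro group, and the nitro nitrogen N7 is bonded directly to it. Its neighbour in the six-membered ring is C3, a methylene carbon, and one of the hydrogens on C3 is named H3. In the nitro group, O4 bears the formal negative charge and N7 the formal positive charge.

Here is the step we want to think through: `N#C[C:8]1([N+:7](=[O:6])[O-:4])CCCC[CH2:3]1>>N#C[C:8]1=[CH:3]CCCC1.[N:7](=[O:6])[OH:4]`. The step drawn here, read from left to right, is a five-centre loss of nitrous acid from a nitroalkane.

Reading across the arrow, two bonds break, H3-C3 and C8-N7, and one bond forms, H3-O4. C3-C8 rises to a double bond in the ring of the product, and the atoms N7, O6, O4 and H3 end up as nitrous acid. Now the questions go on the board. How high does the saddle point of this step stand above the reactant? What is the energy difference between the two sides of the arrow? And how far do those numbers differ from one level of theory to another?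

The saddle point and the minima on both sides are optimised at B3LYP-D3(BJ)/def2-SVP, the geometry's own level, and each other level we take up is a single point on those geometries. Unless something else is named, an energy here is an electronic energy at B3LYP-D3(BJ)/def2-SVP in the gas phase and a barrier is counted from the reactant at its lowest located minimum. Starting there, the calculation gives a barrier that comes to 41.4 kcal/mol above the reactant at its lowest located minimum, in electronic energy at B3LYP-D3(BJ)/def2-SVP in the gas phase. For the two sides of the arrow we write down a reaction energy of 17.4 kcal/mol between the separate, relaxed molecules of the two sides, in electronic energy at B3LYP-D3(BJ)/def2-SVP in the gas phase.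

Now we keep the basis set and change the functional. Our next entry is a barrier that comes to 44.4 kcal/mol above the reactant at its lowest located minimum, in electronic energy at PBE0-D3(BJ)/def2-SVP//B3LYP-D3(BJ)/def2-SVP in the gas phase. Beside it goes a reaction energy of 22.2 kcal/mol between the separate, relaxed molecules of the two sides, in electronic energy at PBE0-D3(BJ)/def2-SVP//B3LYP-D3(BJ)/def2-SVP in the gas phase. In electronic energy in the gas phase, the change from B3LYP-D3(BJ)/def2-SVP to PBE0-D3(BJ)/def2-SVP//B3LYP-D3(BJ)/def2-SVP raises the barrier, counted from the reactant at its lowest located minimum, by 3.0 kcal/mol.

Then we hold that functional and change the basis set. The board now carries a barrier that comes to 42.8 kcal/mol above the reactant at its lowest located minimum, in electronic energy at PBE0-D3(BJ)/def2-TZVP//B3LYP-D3(BJ)/def2-SVP in the gas phase. Next to it we put a reaction energy of 16.0 kcal/mol between the separate, relaxed molecules of the two sides, in electronic energy at PBE0-D3(BJ)/def2-TZVP//B3LYP-D3(BJ)/def2-SVP in the gas phase. In electronic energy in the gas phase, the change from B3LYP-D3(BJ)/def2-SVP to PBE0-D3(BJ)/def2-TZVP//B3LYP-D3(BJ)/def2-SVP raises the barrier, counted from the reactant at its lowest located minimum, by 1.4 kcal/mol.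

We stay with that basis set and bring in another functional. This entry is a barrier that comes to 46.3 kcal/mol above the reactant at its lowest located minimum, in electronic energy at ωB97M-V/def2-TZVP//B3LYP-D3(BJ)/def2-SVP in the gas phase. For the two sides we add a reaction energy of 12.5 kcal/mol between the separate, relaxed molecules of the two sides, in electronic energy at ωB97M-V/def2-TZVP//B3LYP-D3(BJ)/def2-SVP in the gas phase. In electronic energy in the gas phase, the change from B3LYP-D3(BJ)/def2-SVP to ωB97M-V/def2-TZVP//B3LYP-D3(BJ)/def2-SVP raises the barrier, counted from the reactant at its lowest located minimum, by 4.9 kcal/mol.

The last level on our board has a functional and a basis set of its own. There we write a barrier that comes to 50.9 kcal/mol above the reactant at its lowest located minimum, in electronic energy at M06-2X/6-31G(d)//B3LYP-D3(BJ)/def2-SVP in the gas phase. Its entry for the two sides is a reaction energy of 17.9 kcal/mol between the separate, relaxed molecules of the two sides, in electronic energy at M06-2X/6-31G(d)//B3LYP-D3(BJ)/def2-SVP in the gas phase. In electronic energy in the gas phase, the change from B3LYP-D3(BJ)/def2-SVP to M06-2X/6-31G(d)//B3LYP-D3(BJ)/def2-SVP raises the barrier, counted from the reactant at its lowest located minimum, by 9.5 kcal/mol.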